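A: A thought comes at once on seeing this drawing: `COC(OC)[C:2]#[C:6][CH2:7][O:3][S:8]C>>COC(OC)[C:2](=[C:6]=[CH2:7])[S@:8](C)=[O:3]`.

B: Read me the atoms before the thought.

A: S8 carries a methyl group and is bonded to O3. O3 is bonded to C7, and C7 to C6. C6 is triple-bonded to C2, which carries the dimethoxymethyl group. The new bond C2-S8 forms and C7-O3 breaks. C6-C7 rises to a double bond, and O3-S8 rises to a double bond too. C2-C6 is drawn triple on the left and double on the right.

B: Now the thought.

A: The forecaster thought of a loop of five atoms: S8, O3, C7, C6 and C2. The forecaster pictured sulfur swinging over to C2 and C7-O3 letting go in one motion.

B: What do we call the step?

A: As drawn, from left to right, this step is a [2,3]-sigmatropic rearrangement of a propargylic sulfenate to an allenyl sulfoxide.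

B: What was supposed to cost energy on that route?

A: The forecaster reasoned that bending the linear alkyne into the loop should be one cost. The forecaster judged the carbon-oxygen bond weak and easy to stretch. The barrier would be set by those two items.

B: And the look of the transition state?

A: The forecaster reasoned that the strong sulfur-oxygen double bond of the product should make the step strongly downhill. The forecaster concluded that the transition state should sit early. C7-O3 should be stretched beyond a normal single bond and should be still unbroken. C2-S8 should be still long and distant from its final length in the sulfoxide.

B: Turn to the calculation. Is there a saddle point linking the two structures?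

A: The calculation finds a single imaginary frequency of 338i cm-1, and the path runs in one stage.

B: Which of the two bonds carries that motion?

A: Of the stretching of the two forming and breaking bonds in the imaginary mode, C7-O3 makes up 96%.

B: Take the bond that forms. Where does it end up, and where does it stand at the saddle point?

A: The path closes with a C2-S8 distance of 1.86 Å at the product end of the path. The optimised structure has a C2-S8 distance of 2.06 Å at the transition state. The forecast of 2.50 Å for C2-S8 turned out 0.44 Å too long.

B: And the bond that breaks?

A: It starts from a C7-O3 distance of 1.42 Å at the reactant end of the path. Next comes a C7-O3 distance of 1.77 Å at the transition state. The forecast of 1.95 Å for C7-O3 turned out 0.18 Å too long.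

B: How high is the climb to that structure?

A: Unless something else is named, an energy here is an electronic energy with zero-point energy at B3LYP-D3(BJ)/def2-TZVP on geometries from B3LYP-D3(BJ)/def2-SVP in the gas phase and a barrier is counted from the minimum at the reactant end of the path. The climb comes out as a barrier of 13.0 kcal/mol above the minimum at the reactant end of the path, in electronic energy with zero-point energy at B3LYP-D3(BJ)/def2-TZVP//B3LYP-D3(BJ)/def2-SVP in the gas phase. The blind forecast of 17.0 kcal/mol for the barrier in electronic energy with zero-point energy above the minimum at the reactant end of the path at B3LYP-D3(BJ)/def2-TZVP//B3LYP-D3(BJ)/def2-SVP in the gas phase turned out 4.0 kcal/mol too high.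

B: What lies at the far end of the path?

A: The step closes with a reaction energy that comes to -8.6 kcal/mol between the minima at the two ends of the path, in electronic energy with zero-point energy at B3LYP-D3(BJ)/def2-TZVP//B3LYP-D3(BJ)/def2-SVP in the gas phase.

B: Back to the saddle point, then. What do the electrons show around the loop?

A: By bond order is meant the Wiberg bond order in the IAO basis, by charge the IAO charge, at B3LYP-D3(BJ)/def2-SVP. The remaining three bonds of the loop stand at a bond order of 1.37 for C6-C7 at the transition state, a bond order of 1.06 for O3-S8 and a bond order of 2.16 for C2-C6.

B: Sulfur and oxygen are the pair that ends up doubly bonded. What do their charges do?

A: Sulfur starts with a charge of 0.32 e on S8 at the reactant end of the path and comes to a charge of 0.79 e on S8 at the transition state. Oxygen goes from a charge of -0.49 e on O3 at the reactant end of the path to a charge of -0.65 e on O3 at the transition state.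

B: And the two bonds that actually change partners?

A: The forming one has a bond order of 0.57 for C2-S8, and the breaking one has a bond order of 0.56 for C7-O3. C2-S8 has made 74% of its change in bond order, and C7-O3 has made 42% of its change in bond order. At the transition state, C2-S8 is further along than C7-O3.

B: Where does that place the structure on the path as a whole?

A: On average the two forming and breaking bonds stand at 58% of their change in bond order at the transition state, with a synchronicity of 0.72 at the transition state. The blind forecast that the transition state would be early does not hold: the transition state is central.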